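Start with the drawing and the groups at the reacting atoms: `C1COC([S@:7]([S:5][CH3:2])=[O:1])O1>>[CH2:2]=[S:5].C1COC([S:7][OH:1])O1`. As drawn, from left to right, this step is a syn elimination of a thiosulfinate over five centres, giving a thiocarbonyl compound and a sulfenic acid. S7 is a stereocentre as drawn and carries three partners: the sulfinyl oxygen O1, the sulfur S5, and the acetal carbon of a five-membered ring with two ring oxygens. S5 links S7 to a methyl group, C2, and H2 is one of that group's three hydrogens. H2 passes from C2 to O1: the H2-O1 bond forms and H2-C2 breaks. S5-S7 breaks in the same step. C2-S5 rises to a double bond, and S7-O1 drops to a single bond. One product is thioformaldehyde, `C=S`. The other, `[OH:1][S:7]C1OCCO1`, has S7 on the acetal carbon and bears O1 as a hydroxyl group on S7. The structures are the gas-phase ones throughout, and a solvent model is laid on them in single-point calculations; a barrier is counted from the reactant at its lowest located minimum; one level serves throughout, B3LYP-D3(BJ)/def2-SVP, and the energies are electronic. For this step the calculation gives a barrier of 19.4 kcal/mol in the gas phase and of 19.6 kcal/mol in a conductor-like polarizable continuum model of acetonitrile: a change of +0.2 kcal/mol. Taking the 96 counted steps of the class together, the median of the shifts is +0.9 kcal/mol, and +0.1 kcal/mol to +1.5 kcal/mol is the span of eight in ten; this step is one of the counted; it lies within that span. Turning to a further step of this class, the barrier in the conductor-like model of acetonitrile is estimated as the one in the gas phase plus 0.9 kcal/mol; that estimate has a margin of 0.8 kcal/mol, the span's greatest distance from the median; the margin is on the shift alone, not on how true the continuum model is; the margin of this class is larger than half of its median shift (0.8 kcal/mol against 0.9 kcal/mol): in eight of ten counted steps the barrier shifts the same way, by +0.1 kcal/mol at one end and +1.5 kcal/mol at the other, so the class gives the direction and not the size. Carried out on this step, the rule gives 19.4 kcal/mol plus 0.9 kcal/mol, that is 20.3 kcal/mol; the calculation in the conductor-like model of acetonitrile gives 19.6 kcal/mol; the gap, 0.7 kcal/mol, lies inside the margin; without the 0.9 kcal/mol of the rule the gap is 0.2 kcal/mol, the smaller of the two: here the 0.9 kcal/mol takes the estimate further off. Oxidised sulfur needs a larger basis than def2-SVP. On the same geometries the more reliable ωB97M-V/def2-TZVP gives this step a gas-phase barrier of 30.2 kcal/mol.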